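`C[S@@:2](=[O:7])[S:3][CH2:8]C1CCCC1`

A: On S2 sit a methyl group and the oxygen O7. S3 links S2 to C8, and C8 carries a cyclopentyl ring and the hydrogen H8. The step as drawn is `C[S@@:2](=[O:7])[S:3][CH2:8]C1CCCC1>>C[S:2][OH:7].C1CCC([CH:8]=[S:3])C1`.

B: Which bonds change?

A: H8-O7 forms, while H8-C8 and S3-S2 break. C8-S3 rises to a double bond, and S2-O7 drops to a single bond. The reacting atoms O7, S2, S3, C8 and H8 form a ring of five atoms at the transition state.

A: The step drawn here, read from left to right, is a syn elimination of a thiosulfinate over five centres, giving a thiocarbonyl compound and a sulfenic acid.

B: What would one expect from the structures alone?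

A: The forecaster reasoned that the weak S3-S2 bond would stretch readily. It expected O7 to be basic enough to accept H8. It reasoned that the cyclopentyl group would offer the forming thiocarbonyl no conjugation. The forecaster concluded that these features would settle the height of the barrier.

B: And the energy of the whole step?

A: The forecaster judged the new carbon-sulfur pi bond to be weak, and it thought the thiocarbonyl compound would be reactive and unstabilized. It expected the sulfenic acid to draw limited stabilisation from its oxygen-hydrogen bond. It reasoned that splitting one molecule into two would bring no help in electronic energy. The forecaster concluded that the products would lie uphill of the reactant.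

B: How high is the saddle point, then?

A: What follows is electronic energy at ωB97M-V/def2-TZVP on geometries from B3LYP-D3(BJ)/def2-SVP in the gas phase, with each barrier counted from the reactant at its lowest located minimum, wherever nothing else is named. The calculation finds a 26.9 kcal/mol barrier in electronic energy above the reactant at its lowest located minimum at ωB97M-V/def2-TZVP//B3LYP-D3(BJ)/def2-SVP in the gas phase. The blind forecast of 27.0 kcal/mol for the barrier in electronic energy above the reactant at its lowest located minimum at ωB97M-V/def2-TZVP//B3LYP-D3(BJ)/def2-SVP in the gas phase turned out 0.1 kcal/mol too high, which counts as a hit.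

B: What comes with the vibrations?

A: Next comes a 22.9 kcal/mol barrier in electronic energy with zero-point energy above the reactant at its lowest located minimum at ωB97M-V/def2-TZVP//B3LYP-D3(BJ)/def2-SVP in the gas phase.

B: And what is the enthalpy of activation?

A: It is the heat taken up at constant pressure in going from the reactant to the saddle point, with zero-point and thermal motion included in both. For this step the value is a 22.9 kcal/mol barrier in enthalpy above the reactant at its lowest located minimum at ωB97M-V/def2-TZVP//B3LYP-D3(BJ)/def2-SVP in the gas phase.

B: How does free energy look?

A: The harmonic treatment yields a 22.2 kcal/mol barrier in free energy (harmonic, 1 atm) above the reactant at its lowest located minimum at ωB97M-V/def2-TZVP//B3LYP-D3(BJ)/def2-SVP in the gas phase. The other standard state brings a 22.2 kcal/mol barrier in free energy (harmonic, 1 M) above the reactant at its lowest located minimum at ωB97M-V/def2-TZVP//B3LYP-D3(BJ)/def2-SVP in the gas phase.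

B: And with the low modes treated differently?

A: The Grimme treatment gives a 22.6 kcal/mol barrier in free energy (low modes after Grimme, 1 atm) above the reactant at its lowest located minimum at ωB97M-V/def2-TZVP//B3LYP-D3(BJ)/def2-SVP in the gas phase. Its counterpart for the other standard state is a 22.6 kcal/mol barrier in free energy (low modes after Grimme, 1 M) above the reactant at its lowest located minimum at ωB97M-V/def2-TZVP//B3LYP-D3(BJ)/def2-SVP in the gas phase.

B: Where does the step lead?

A: The path shows a reaction energy that comes to 6.5 kcal/mol in electronic energy between the minima at the two ends of the path at B3LYP-D3(BJ)/def2-SVP in the gas phase. The step has a reaction energy that comes to 15.8 kcal/mol in electronic energy between the minima at the two ends of the path at ωB97M-V/def2-TZVP//B3LYP-D3(BJ)/def2-SVP in the gas phase. The products reach a reaction energy that comes to 20.1 kcal/mol in electronic energy between the separate, relaxed molecules of the two sides at ωB97M-V/def2-TZVP//B3LYP-D3(BJ)/def2-SVP in the gas phase. The blind forecast of 12.0 kcal/mol for the reaction energy in electronic energy between the separate, relaxed molecules of the two sides at ωB97M-V/def2-TZVP//B3LYP-D3(BJ)/def2-SVP in the gas phase turned out 8.1 kcal/mol too low.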